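`C[C:8]1=[C:1](Oc2ccccc2)[CH2:11][CH:4]=[CH:7][CH2:9]1`

A methyl group on C8 and a phenoxy group on C1 are what catch the eye in this drawing: `C[C:8]1=[C:1](Oc2ccccc2)[CH2:11][CH:4]=[CH:7][CH2:9]1>>C[c:8]1[c:1](Oc2ccccc2)[cH:11][cH:4][cH:7][cH:9]1.[H][H]`. The step drawn here, read from left to right, is a loss of dihydrogen from a cyclohexa-1,4-diene to an arene.

The starting material has a six-membered, all-carbon ring with two double bonds as drawn, C1-C8 and C4-C7, and two ring methylene carbons, C9 and C11. C11 stands between C1 and C4, and C9 stands between C8 and C7. The carbon bearing the phenoxy group is therefore a direct neighbour of C11, and the carbon bearing the methyl group is a direct neighbour of C9. Neither methylene carbon carries a substituent: each has its two ring neighbours and two hydrogens. One hydrogen on each is named here after its carbon, H11 on C11 and H9 on C9. The ether oxygen links C1 to a phenyl ring, and that phenyl ring is drawn the same on both sides of the arrow.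

Two bonds break, C11-H11 and C9-H9, and one bond forms, H11-H9, which leaves as dihydrogen. Within the ring, C11-C1, C11-C4, C8-C9 and C9-C7, drawn as single bonds in the starting material, each gain double-bond character. C1-C8 and C4-C7 become bonds of the new ring. What is new in `C[c:8]1[cH:9][cH:7][cH:4][cH:11][c:1]1Oc1ccccc1` is that benzene ring, with one hydrogen each on C9 and C11, the phenoxy group on C1 and the methyl group on C8.

Counted from the reactant at its lowest located minimum: electronic energies, gas phase, geometries from B3LYP-D3(BJ)/def2-SVP throughout. -2.0 kcal/mol: by so much this step's barrier moves from B3LYP/def2-SVP, 50.3 kcal/mol, to B3LYP-D3(BJ)/def2-SVP, 48.3 kcal/mol. For that change the class's median is -2.3 kcal/mol over 73 steps computed alike; eight of ten lie between -2.5 kcal/mol and -1.8 kcal/mol; this step lies inside that span. What to allow for on a next step of this class computed alike: 0.5 kcal/mol around the barrier at B3LYP/def2-SVP with the class's median added, as in eight of ten or more of these steps. For this step too the sum came within the allowance: 48.0 kcal/mol, 0.3 kcal/mol from its barrier at B3LYP-D3(BJ)/def2-SVP; without the median added the miss is 2.0 kcal/mol; this step is one of the 73 steps counted.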